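Notes to self on an acetyl shift with a fork at the nitrogen. The reactant is `C[C:4](=O)[N:1](C)[C:5](C)=[C:3](C)C`. N1 carries a methyl group, the acetyl carbon C4 and the alkene carbon C5. C5 has one methyl group and is double-bonded to C3, which has two methyl groups. C4 is a carbonyl carbon with its own methyl group.

What has to change can be read from the drawn products. N1-C4 breaks. C4-C3 forms. N1-C5 rises to a double bond, and C5-C3 drops to a single bond. The four reacting atoms make a four-membered ring at the saddle point. Both channels share this list of bonds. The fork lies in the geometry about the new double bond between N1 and C5. Channel 2 gives `C/N=C(/C)C(C)(C)C(C)=O` and channel 1 gives `C/N=C(\C)C(C)(C)C(C)=O`. Full labelled version of channel 2 for reference: `C[C:4](=O)[N:1](C)[C:5](C)=[C:3](C)C>>C[C:4](=O)[C:3](C)(C)/[C:5](C)=[N:1]\C`.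

What would one say from the structures alone? The forecaster reasoned that the two channels should be alike electronically, with the same acetyl transfer in both. The forecaster pictured the methyl group on nitrogen in channel 1 turned toward the methyl group on C5. For channel 2 it reasoned that this methyl group would be pressed against the two methyl groups on C3 and the moving acetyl group. The forecaster expected that channel 1 would have the lower barrier, and it guessed a value for the gap between the two barriers.

Now the saddle points, channel 2 to begin with. The geometry has C4-C3 at 2.15 Å and N1-C4 at 1.55 Å at the transition state of channel 2. A word on the measure used next: the bond orders are of Wiberg's kind, in the IAO basis, at B3LYP-D3(BJ)/def2-SVP on the data set's geometries. On how much each bond has changed: C4-C3 stands at 38% of its change in bond order at the transition state of channel 2, and N1-C4 stands at 23% of its change in bond order. Setting the two side by side, at the transition state of channel 2, N1-C4 is less advanced than C4-C3. On its position, the transition state of channel 2 is early.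

Channel 1 next. Its geometry has C4-C3 at 1.99 Å and N1-C4 at 1.55 Å at the transition state of channel 1. In bond orders, C4-C3 stands at 49% of its change in bond order, and N1-C4 stands at 35% of its change in bond order. On its position, the transition state of channel 1 is central.

Energies now, convention up front: energies are given in electronic energy at B3LYP-D3/TZVP in the gas phase, unless something else is named, and a barrier is counted from the reactant as the data set optimised it on its own. The energies are the RGD1 data set's own, at B3LYP-D3/TZVP; the set assigned each saddle point to its reaction with a trained classifier and reports no path followed from any of them at a DFT level; bond orders and charges are ours, at B3LYP-D3(BJ)/def2-SVP on the data set's geometries. For the two product sides the calculation gives that the reaction energy in electronic energy at B3LYP-D3/TZVP in the gas phase (between the molecules of the two sides, each as the data set optimised it on its own) on channel 1, 9.4 kcal/mol, and that on channel 2, 9.4 kcal/mol, are about the same. On which barrier sits where: the blind forecast that channel 1 would have the lower barrier holds: the barrier in electronic energy at B3LYP-D3/TZVP in the gas phase (above the reactant as the data set optimised it on its own) on channel 1, 47.1 kcal/mol, is lower than that on channel 2, 57.5 kcal/mol. From the calculation, the barrier in electronic energy at B3LYP-D3/TZVP in the gas phase (above the reactant as the data set optimised it on its own) of channel 2 lies 10.4 kcal/mol above that of channel 1. With that, channel 1 is favoured over channel 2, of the channels that the data set holds from this reactant. On the size of the gap: the blind forecast of 4.0 kcal/mol for the gap by which channel 1 would lie below the other, both barriers taken in electronic energy at B3LYP-D3/TZVP in the gas phase (above the reactant as the data set optimised it on its own), came out 6.4 kcal/mol too small.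

What sets the two saddle points apart? For the breaking bond, the calculation gives that N1-C4 at the transition state of channel 1, 1.55 Å, and that bond at the transition state of channel 2, 1.55 Å, are about the same. In bond-order terms for that bond, the share of its change in bond order that N1-C4 has made at the transition state of channel 1, 35%, is larger than that at the transition state of channel 2, 23%. For the forming bond, the share of its change in bond order that C4-C3 has made at the transition state of channel 2, 38%, is smaller than that at the transition state of channel 1, 49%. And the length of the forming bond at the transition state? In this pair the lower barrier in electronic energy at B3LYP-D3/TZVP in the gas phase goes with the shorter C4-C3 distance at the transition state.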